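Which molecules stand on the two sides of the step `[CH2:9]=[CH:7][CH:1]=[CH2:8].C1CC1[C:2](C1CC1)=[S:5]>>C1CC1[C:2]1(C2CC2)[CH2:9][CH:7]=[CH:1][CH2:8][S:5]1`, which bonds between the labelled atoms are new or gone, and what does the calculation give for it? In `C1CC1[C:2](C1CC1)=[S:5]`, the thiocarbonyl carbon C2 carries two cyclopropyl groups and a double bond to S5, and S5 bears no further group. The other molecule, `[CH2:9]=[CH:7][CH:1]=[CH2:8]`, is butadiene, an open chain of four carbon atoms: C9 and C8 are its unsubstituted methylene ends, and C7 and C1, the inner carbons next to them, carry one hydrogen each. The step drawn here, read from left to right, is a hetero-Diels-Alder reaction of a diene with a thiocarbonyl compound. The right side holds a single molecule, `C1CC1[C:2]1(C2CC2)[CH2:9][CH:7]=[CH:1][CH2:8][S:5]1`, a six-membered ring of one sulfur atom and five carbon atoms. Two bonds form: C9-C2, a new bond from a methylene end of the diene to the thiocarbonyl carbon, and C8-S5, a new bond from the other methylene end to sulfur. No pair of atoms joined on the left side comes apart. C2-S5 drops to a single bond, and S5 now has two single bonds to carbon. Inside the former diene, C9-C7 drops to a single bond and C1-C8 drops to a single bond, while C7-C1 rises to a double bond. Throughout this class two molecules become one; the level is B3LYP-D3(BJ)/def2-SVP in the gas phase, for geometries and harmonic frequencies too; both reaction energies are differences between the separate, relaxed molecules of the two sides, product side less reactant side. This step's reaction energy is -27.6 kcal/mol in electronic energy and -23.4 kcal/mol with zero-point energy: a correction of +4.2 kcal/mol. The correction is a change in zero-point energy, the energy that every vibration keeps even at absolute zero: two molecules end as one, so free motion has turned into further vibrations, and the product side holds more zero-point energy. Over all 30,156 computed steps in which two molecules become one, whatever their class, none larger than 28 non-hydrogen atoms, the correction has a median of +4.5 kcal/mol, and four in five lie between +3.4 kcal/mol and +5.6 kcal/mol; for a step whose class is not counted, that gives the rule by the count of molecules: electronic reaction energy plus 4.5 kcal/mol, margin 1.1 kcal/mol. That margin comes from the classes counted, most of them cycloadditions, and holds less often outside them. Within the class, over 160 counted steps, the correction has its median at +3.9 kcal/mol; +3.1 kcal/mol to +4.7 kcal/mol holds four of five; this step's own correction lies inside that range. To estimate the reaction energy with zero-point energy of a further step of this class, add 3.9 kcal/mol to its electronic reaction energy and allow a margin of 0.8 kcal/mol, and at least four in five of the counted corrections lie that near the median; it is the correction's spread that the margin measures: how accurate the reaction energy is at this level is another matter. Here the rule by the count of molecules yields -23.1 kcal/mol and the calculation -23.4 kcal/mol: a gap of 0.3 kcal/mol, inside that rule's margin of 1.1 kcal/mol. By the class's rule the estimate is -27.6 kcal/mol plus 3.9 kcal/mol, or -23.7 kcal/mol: a gap of 0.3 kcal/mol to the computed -23.4 kcal/mol, inside that rule's margin of 0.8 kcal/mol; of the two rules neither lands nearer.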